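`C[C@@H:8]1[C:6](Cl)=[CH:3][CH2:5][S:1]1(=O)=O`

Start with what sits on the ring. The ring as drawn has five members. Sulfur, S1, carries two oxygens and is bonded to two carbons, C8 and C5. C8 carries a methyl group and one hydrogen. Its neighbour C6 bears the chlorine. C5 is a plain methylene with nothing on it but hydrogens. C3, the carbon between C5 and C6, carries one hydrogen and is joined to C6 by the one carbon-carbon double bond. So the two carbons on sulfur look different: one has a methyl group and a chlorine-bearing neighbour, the other has neither.

The reaction as drawn is `C[C@@H:8]1[C:6](Cl)=[CH:3][CH2:5][S:1]1(=O)=O>>C/[CH:8]=[C:6](\Cl)[CH:3]=[CH2:5].O=[S:1]=O`. The step drawn here, read from left to right, is a cheletropic loss of sulfur dioxide from a 3-sulfolene to a diene.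

Reading across the two sides, C8-S1 and C5-S1 both break, and sulfur leaves with both its oxygens. In the open chain that remains, C8-C6 rises to a double bond, C3-C5 rises to a double bond, and C6-C3 drops to a single bond. The methyl group stays on C8 and the chlorine stays on C6. What a chemist wants to know is how high the climb is and how these changes are spaced along the path.

The forecaster pictured a single transition state with no intermediate. The forecaster thought that the methyl group would let C8 carry the charge or radical character that builds up as its bond to sulfur stretches. The forecaster reasoned that the chlorine-bearing C6 would help spread that character, which is probably mistaken: C6 is the middle carbon of the allyl unit, so the character would spread to C3, not onto C6 or its chlorine. The forecaster mistakenly thought that C5 would have no such help, though C5 is allylic too and character there can spread onto the chlorine-bearing C6. The forecaster therefore expected C8-S1 to stretch ahead of C5-S1. The forecaster reasoned that the step would be mildly uphill in electronic energy, so the transition state should lie roughly midway between the ring and the separated fragments. The forecaster assumed that the unsubstituted parent ring would set the scale for the barrier. The forecaster reasoned that the methyl and chloro groups should bring the barrier down somewhat by weakening and polarizing C8-S1.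

Now to the calculation, and to the path from the ring onward. The level is B3LYP-D3(BJ)/def2-SVP in the gas phase and the energies are given in electronic energy, unless something else is named; a barrier is counted from the minimum at the reactant end of the path. The bond orders are of Wiberg's kind, in the IAO basis and the charges are IAO charges. What to watch along the path are the two bonds to sulfur, their lengths and their bond orders.

Looking at the ring at the foot of the climb, 2% into the stretch of the path in which the bonds change, the electronic energy at B3LYP-D3(BJ)/def2-SVP in the gas phase stands at 6.0 kcal/mol above the minimum at the reactant end of the path; C8-S1 is 1.89 Å long (bond order 0.68), C5-S1 is 1.88 Å long (0.71).

Next, the top of that climb: where does the transition state lie? The transition state comes at 46% of the stretch of the path in which the bonds change. The calculation puts that pass at a 19.2 kcal/mol barrier in electronic energy above the minimum at the reactant end of the path at B3LYP-D3(BJ)/def2-SVP in the gas phase. Beside it stands a 32.8 kcal/mol barrier in electronic energy above the minimum at the reactant end of the path at ωB97M-V/def2-TZVP//B3LYP-D3(BJ)/def2-SVP in the gas phase. For the height of the climb, the blind forecast of 31.0 kcal/mol for the barrier in electronic energy above the minimum at the reactant end of the path at B3LYP-D3(BJ)/def2-SVP in the gas phase came out 11.8 kcal/mol too high. The blind forecast that the transition state would be central holds: judged by how far the bond changes have come, the transition state is central.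

Do the two bonds to sulfur change as a pair or one by one? C8-S1 is half changed at 48% of the stretch of the path in which the bonds change, and C5-S1 is half changed at 39% of that stretch. The blind forecast that C8-S1 would change before C5-S1 along the path has the numbers leaning against it: they put C5-S1 ahead, though not by enough on every measure for a firm call. Turning to the overall shape of the path, the forecast that the path would run in one stage holds: the path runs in one stage.

The same two bonds come up once more past the top, where the bond orders tell how much of each remains. 75% into the stretch of the path in which the bonds change, the electronic energy at B3LYP-D3(BJ)/def2-SVP in the gas phase stands at 12.2 kcal/mol above the minimum at the reactant end of the path; C8-S1 is 2.53 Å long (bond order 0.15), C5-S1 is 2.78 Å long (0.07). At 75% of that stretch the path is not yet at its end: the energy there lies 12.5 kcal/mol above the minimum at the product end of the path. The calculation gives a reaction energy of -0.3 kcal/mol in electronic energy between the minima at the two ends of the path at B3LYP-D3(BJ)/def2-SVP in the gas phase. For steps of this kind the more reliable ωB97M-V/def2-TZVP puts the reaction energy about 13 kcal/mol higher than B3LYP-D3(BJ)/def2-SVP does, which would make it about +13 kcal/mol for this step. In electronic energy the step is therefore uphill, not downhill.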